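On seeing `[O:5]=[CH:9]NC1C[CH2:2]1` drawn next to `[OH:5][C@@H:9]1N[C@@H]2C[C@H:2]12`, the forecaster thought of a carbon-hydrogen bond of the cyclopropane adding across the formyl group within one molecule. The drawn structures fix the changes. H2 sits on C2, a carbon of the three-membered ring. C2-H2 breaks, O5-H2 forms, C9-C2 forms, and the carbon-oxygen double bond of the formyl group is drawn as a single bond in the product. C9 is already tied to the cyclopropane through the nitrogen, so the new carbon-carbon bond closes a four-membered ring that shares an edge with the three-membered one.

The forecaster reasoned that nothing in this change is helped along. It thought the bond from a cyclopropane carbon to hydrogen would be hard to break. It reasoned that the formamide would give up the stabilisation of its amide unit on becoming a carbon that carries both hydroxyl and nitrogen. The forecaster judged that two small rings fused at one edge would make the product costly. The nitrogen was thought to offer no help, since the forecaster assumed its lone pair would be occupied with the carbonyl group. From all this the forecaster concluded that the step should cost a great deal of energy, and it expected the hydrogen transfer to be awkward on top of that. It reasoned that a step of this kind should have a late transition state. The forecaster pictured H2 well away from C2 there, and it expected C9 and C2 to stand close while still beyond a normal single bond.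

Now to the optimised saddle point, beginning with its geometry. The reacting atoms H2, C2, C9 and O5 form a ring of four atoms. In that ring the calculation finds C9-C2 measuring 1.84 Å at the transition state, against C9-C2 measuring 1.53 Å at the product end of the path. The blind forecast of 1.92 Å for C9-C2 at the transition state is 0.08 Å longer than the calculated value and counts as a hit. The bond that gives up the hydrogen starts with C2-H2 measuring 1.09 Å at the reactant end of the path, and the saddle point has C2-H2 measuring 1.43 Å at the transition state. On this distance, the forecast of 1.42 Å for C2-H2 is 0.01 Å shorter than the calculated value and counts as a hit. The other side of the hydrogen transfer shows O5-H2 measuring 1.29 Å. The motion over the top comes with a single imaginary frequency of 2218i cm-1.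

The next question is how much of each bond has changed at that point. For this, by bond order is meant the Wiberg bond order in the IAO basis, by charge the IAO charge, at B3LYP-D3(BJ)/def2-SVP. C2-H2 has covered 67% of the way to its product bond order at the transition state, while C9-C2 has covered 50% of the way to its product bond order. O5-H2 has covered 37% of the way to its product bond order. On average the three forming and breaking bonds stand at 51% of their change in bond order. As to where the saddle point lies along the way, the blind forecast that the transition state would be late does not hold: the saddle point is central.

What remains is the height of the climb. For the energies, what follows is electronic energy at ωB97M-V/def2-TZVP on geometries from B3LYP-D3(BJ)/def2-SVP in the gas phase wherever nothing else is named, with each barrier counted from the minimum at the reactant end of the path. The product end lies at a reaction energy of 31.1 kcal/mol in electronic energy between the minima at the two ends of the path at ωB97M-V/def2-TZVP//B3LYP-D3(BJ)/def2-SVP in the gas phase. The saddle point itself stands as a 97.5 kcal/mol barrier in electronic energy above the minimum at the reactant end of the path at ωB97M-V/def2-TZVP//B3LYP-D3(BJ)/def2-SVP in the gas phase. The blind forecast of 72.0 kcal/mol for the barrier in electronic energy above the minimum at the reactant end of the path at ωB97M-V/def2-TZVP//B3LYP-D3(BJ)/def2-SVP in the gas phase lies 25.5 kcal/mol under the calculated value.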